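How do I read this ring's loss of sulfur dioxide off the structures, and what barrier goes with it?

Begin with the groups drawn on and next to the atoms that react in `C[C@:9]1(c2cc(F)cc(F)c2)[CH:5]=[CH:2][CH2:6][S:8]1(=O)=O>>C/[C:9](c1cc(F)cc(F)c1)=[CH:5]/[CH:2]=[CH2:6].O=[S:8]=O`. The step drawn here, read from left to right, is a cheletropic loss of sulfur dioxide from a 3-sulfolene to a diene.

The reactant is a ring of five atoms: S8, C9, C5, C2 and C6, closed by the bond from C6 back to S8. S8 carries two oxygens, each drawn with a double bond, and these are the only atoms it bears outside the ring. C9, on one side of S8, is a quaternary carbon: it holds a methyl group, a difluorophenyl group, S8 and C5. The two fluorines of that aryl ring stand meta to the ring carbon bonded to C9, with one hydrogen-bearing carbon between them. Four different neighbours make C9 a stereocentre, and the drawing gives it a defined configuration. C6, on the other side of S8, is a plain methylene, with two hydrogens, S8 and C2. Between C9 and C6 lie C5 and C2, each with one hydrogen, joined by the one carbon-carbon double bond of the ring.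

Now the bonds. Sulfur is bonded to carbon at two places, and both of these bonds are lost: C9-S8 breaks, and C6-S8 breaks. That takes S8 with its two oxygens out of the ring as a molecule of its own. The four remaining carbons form a chain, and its bonding is rearranged in the same step: C9-C5 rises to a double bond, C2-C6 rises to a double bond, and C5-C2 drops to a single bond.

What is new in the diene `[CH2:6]=[CH:2]/[CH:5]=[C:9](/C)c1cc(F)cc(F)c1` is its pair of double bonds: C9 bears the methyl and difluorophenyl groups and is no longer a stereocentre, and C6 is a terminal methylene. The second product is `O=S=O`.

In this class one molecule passes through the saddle point; level, geometries and harmonic frequencies: B3LYP-D3(BJ)/def2-SVP; an ideal gas, 298.15 K, 1 atm; barriers count from the reactant at its lowest located minimum. A Gibbs free energy of activation adds to the electronic barrier the changes in zero-point energy, thermal enthalpy and, times minus the temperature, entropy. The barrier goes from 18.4 kcal/mol in electronic energy to 15.1 kcal/mol in free energy: by -3.3 kcal/mol. The entropy term alone comes to -1.7 kcal/mol: a single molecule keeps its translation and nearly all its rotation on the way to the saddle point. 488 reactions of the class are counted: their median correction is -2.6 kcal/mol, and four of five run from -3.3 kcal/mol to -1.8 kcal/mol; here it lies at the lower end of that range. A margin of 0.8 kcal/mol around the electronic barrier less 2.6 kcal/mol took in at least four in five of these reactions: keep it for a further reaction. 18.4 kcal/mol less 2.6 kcal/mol leaves 15.8 kcal/mol; computed: 15.1 kcal/mol; the gap, 0.7 kcal/mol, lies inside the margin. With the geometries unchanged, a better level, ωB97M-V/def2-TZVP, gives this step an electronic barrier of 32.4 kcal/mol.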